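`COC(=O)[N-:7][N+:1](C)=[CH2:6].N#CC[C:4]#[CH:2]>>COC(=O)[N:7]1[N:1](C)[CH2:6][CH:2]=[C:4]1CC#N`

`CCC(=O)[N-:7][N+:1](C)=[CH2:6].N#CC[C:4]#[CH:2]>>CCC(=O)[N:7]1[N:1](C)[CH2:6][CH:2]=[C:4]1CC#N`

The pair shown is made of two reactions of a single class: from left to right as drawn, a 1,3-dipolar cycloaddition of an azomethine imine to an alkyne each time.

In the methoxy member and the ethyl member alike, the alkyne on the left-hand side is the same molecule: C2 is its terminal carbon, triply bonded to C4, and C4 carries a cyanomethyl group. The other left-hand molecule has in both cases the chain C6, N1, N7: a methylene end C6 doubly bonded to N1, which bears a methyl group and a formal positive charge, and N7, singly bonded to N1, with a formal negative charge and a carbonyl group. The right-hand side is one neutral molecule, a five-membered ring with two adjacent nitrogen atoms. Its ring runs N7, N1, C6, C2, C4 and back to N7. Two bonds are new on that side, C6-C2 and N7-C4. C6-N1 drops to a single bond, C2-C4 drops to a double bond, and the formal charges on N1 and N7 are gone; no pair of atoms loses its bond outright. The one changed group is the substituent on the carbonyl carbon: a methoxy group in the methoxy member, an ethyl group in the ethyl member. On each side the carbonyl carbon separates that group from N7, an atom whose bonds change.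

The level B3LYP-D3(BJ)/def2-SVP and the gas phase are common to the four reaction energies; the structures of reactants and products were optimised once, at B3LYP-D3(BJ)/def2-SVP, and their harmonic frequencies come from that level too; a difference of 1.0 kcal/mol or less is too close to call; above that, the lower reaction energy is the more negative or less positive one; either member's reaction energy is a difference between the separate, relaxed molecules of the two sides: right-hand side less left-hand side; the conditions behind a free energy are an ideal gas at 1 atm for each molecule, and 298.15 K; two molecules end as one in both reactions: translation and rotation are given up for vibration, a loss of entropy that the free energy counts and the electronic energy does not.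

Taken in electronic energy, the reaction energy is -72.5 kcal/mol in the methoxy member's case and -69.3 kcal/mol in the ethyl member's: a difference of 3.2 kcal/mol, and the methoxy member lies lower.

The reaction energies in free energy are -54.6 kcal/mol (the methoxy member) and -51.0 kcal/mol (the ethyl member): a difference of 3.6 kcal/mol, and the methoxy member lies lower.

On paper, the ethyl member's reaction forwards and the methoxy member's backwards add up to an exchange, whose energy is the ethyl member's reaction energy less the methoxy member's.

The methoxy member's reaction energy shifts by +17.9 kcal/mol between electronic energy and free energy; the ethyl member's shifts by +18.3 kcal/mol; the difference was +3.2 kcal/mol and becomes +3.6 kcal/mol: a change of 0.4 kcal/mol.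

The count for this class covers 79 pairs built from 92 reactions: signs aside, the median is 17.6 kcal/mol for a reaction energy's shift and 0.7 kcal/mol for a difference's change, and 1.1 kcal/mol bounds the change in eight pairs out of ten; of 55 pairs with a lower member in electronic energy, that member is still the lower in free energy in 54, the other one in none, and the call is too close in 1; that count includes this pair.

Given a further pair from this class, the difference in electronic energy serves as the estimate in free energy, to within 1.1 kcal/mol eight times out of ten; of the 55 ranked pairs the ranking survives in 54; one reaction energy alone shifts by 17.6 kcal/mol in the median, at least double the 0.7 kcal/mol of a difference; the accuracy of the harmonic treatment is not what these counts test.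

In this pair the difference changes by 0.4 kcal/mol, within the rule's 1.1 kcal/mol; the methoxy member stays the lower member, in electronic energy and in free energy.

How often such an estimate holds was counted on some computed cases of the class; for further cases it may hold less often.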